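Before trusting any height, look at what is drawn: `C[C:6](=[CH2:3])/[CH:9]=[CH:7]\[CH:5]=[CH:2]/[C:11](c1ccccn1)=[CH2:8]>>C/[C:6]1=[CH:9]/[CH:7]=[CH:5]\[CH:2]=[C:11](\c2ccccn2)[CH2:8][CH2:3]1`. C3 is a methylene end on C6, and C6 also bears a methyl group. C8 is the other methylene end, on C11, and C11 also bears a pyridyl group, joined through the ring carbon next to nitrogen. C3-C8 is the new bond. C3-C6, C9-C7, C5-C2 and C11-C8 each drop to a single bond, while C6-C9, C7-C5 and C2-C11 each rise to a double bond. The product as drawn holds an eight-membered carbon ring.

As drawn, from left to right, this step is an 8 pi electrocyclic ring closure of an octatetraene.

The barrier is counted from the lowest conformer of the tetraene; the reactant end of the computed path is a coiled form of the chain that lies above that conformer, so a height counted from that end is smaller and is not the barrier of the reaction.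

So what has to be known? How high is the saddle point, and which kind of energy, which level and which medium does a quoted height belong to? A height needs a convention first: energies are given in electronic energy at ωB97M-V/def2-TZVP//B3LYP-D3(BJ)/def2-SVP in the gas phase and a barrier is counted from the reactant at its lowest located minimum, unless something else is named. On that footing the calculation gives a barrier of 10.8 kcal/mol above the reactant at its lowest located minimum, in electronic energy at ωB97M-V/def2-TZVP//B3LYP-D3(BJ)/def2-SVP in the gas phase.

Is the bare electronic energy the number to quote? With zero-point energy the step has a barrier of 10.9 kcal/mol above the reactant at its lowest located minimum, in electronic energy with zero-point energy at ωB97M-V/def2-TZVP//B3LYP-D3(BJ)/def2-SVP in the gas phase. And enthalpy? There the step has a barrier of 10.3 kcal/mol above the reactant at its lowest located minimum, in enthalpy at ωB97M-V/def2-TZVP//B3LYP-D3(BJ)/def2-SVP in the gas phase.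

Which quantity enters a rate? The free energy of activation is the free-energy difference between the saddle point and the starting minimum, the quantity that a rate expression takes. The harmonic treatment yields a barrier of 12.4 kcal/mol above the reactant at its lowest located minimum, in free energy (harmonic, 1 atm) at ωB97M-V/def2-TZVP//B3LYP-D3(BJ)/def2-SVP in the gas phase. With the low modes treated after Grimme, the step has a barrier of 11.7 kcal/mol above the reactant at its lowest located minimum, in free energy (low modes after Grimme, 1 atm) at ωB97M-V/def2-TZVP//B3LYP-D3(BJ)/def2-SVP in the gas phase. Does the standard state matter? The harmonic treatment then yields a barrier of 12.4 kcal/mol above the reactant at its lowest located minimum, in free energy (harmonic, 1 M) at ωB97M-V/def2-TZVP//B3LYP-D3(BJ)/def2-SVP in the gas phase, and the Grimme treatment yields a barrier of 11.7 kcal/mol above the reactant at its lowest located minimum, in free energy (low modes after Grimme, 1 M) at ωB97M-V/def2-TZVP//B3LYP-D3(BJ)/def2-SVP in the gas phase.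

Keep the geometries and change the level: what then? The barrier in electronic energy above the reactant at its lowest located minimum in the gas phase, always with the saddle point and the minima on both sides as optimised at B3LYP-D3(BJ)/def2-SVP, comes to 6.1 kcal/mol at B3LYP-D3(BJ)/def2-SVP, 10.3 kcal/mol at M06-2X/def2-TZVP, 9.8 kcal/mol at ωB97X-D/6-311+G(d,p), 10.1 kcal/mol at ωB97X-D/def2-TZVP and 10.8 kcal/mol at ωB97M-V/def2-TZVP. Each of the other levels can also be set against the level of the geometries. With B3LYP-D3(BJ)/def2-SVP as the reference, M06-2X/def2-TZVP//B3LYP-D3(BJ)/def2-SVP gives a barrier, counted from the reactant at its lowest located minimum, that is 4.2 kcal/mol higher, in electronic energy in the gas phase. With B3LYP-D3(BJ)/def2-SVP as the reference, ωB97X-D/6-311+G(d,p)//B3LYP-D3(BJ)/def2-SVP gives a barrier, counted from the reactant at its lowest located minimum, that is 3.7 kcal/mol higher, in electronic energy in the gas phase. With B3LYP-D3(BJ)/def2-SVP as the reference, ωB97X-D/def2-TZVP//B3LYP-D3(BJ)/def2-SVP gives a barrier, counted from the reactant at its lowest located minimum, that is 4.0 kcal/mol higher, in electronic energy in the gas phase.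

What of a continuum around the molecule? Two solvents remain to be asked about. Going from the gas phase to a conductor-like polarizable continuum model of acetonitrile at B3LYP-D3(BJ)/def2-SVP, in electronic energy, moves the barrier, counted from the reactant at its lowest located minimum, by 0.2 kcal/mol: the two values count as about the same, and going from the gas phase to the SMD (solvation model based on density) continuum model of acetonitrile at B3LYP-D3(BJ)/def2-SVP, in electronic energy, moves the barrier, counted from the reactant at its lowest located minimum, by 0.4 kcal/mol: the two values count as about the same. Going from the gas phase to a conductor-like polarizable continuum model of toluene at B3LYP-D3(BJ)/def2-SVP, in electronic energy, moves the barrier, counted from the reactant at its lowest located minimum, by 0.2 kcal/mol: the two values count as about the same, and going from the gas phase to the SMD (solvation model based on density) continuum model of toluene at B3LYP-D3(BJ)/def2-SVP, in electronic energy, moves the barrier, counted from the reactant at its lowest located minimum, by 0.4 kcal/mol: the two values count as about the same.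

Where does the step lead? The closure has a reaction energy of -25.2 kcal/mol between the minima at the two ends of the path, in electronic energy at B3LYP-D3(BJ)/def2-SVP in the gas phase. The step has a reaction energy of -26.6 kcal/mol between the minima at the two ends of the path, in electronic energy at ωB97M-V/def2-TZVP//B3LYP-D3(BJ)/def2-SVP in the gas phase.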